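How high is the barrier of this step, and how far does the number differ from level to level?

Let us read the drawing slowly, because everything starts there: `CC[N:9]=[N+:7]=[N-:6].CC(C)[C:1]#[C:8]C>>CC[n:9]1[n:7][n:6][c:1](C(C)C)[c:8]1C`. On the left, the chain of three nitrogens runs N9, N7, N6. The ethyl group sits on N9, and N6 at the other end carries nothing further. In the alkyne, the isopropyl group sits on C1 and the methyl group on C8. On the right, two new bonds have formed, N9-C8 and N6-C1. The nitrogen with the ethyl group is now joined to the carbon with the methyl group, and the end nitrogen is joined to the carbon with the isopropyl group. The product therefore holds a ring of five atoms, with all three substituents still in their places.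

As drawn, from left to right, this step is a 1,3-dipolar cycloaddition of an azide to an alkyne.

At the saddle point the reacting atoms form a ring of five atoms. That saddle point and the minima on both sides were optimised at B3LYP-D3(BJ)/def2-SVP. Every other level in this answer is a single point on those geometries. Two questions are open now. Which way does each single point shift the barrier, and by how much? And what barrier stands at each level?

The level is B3LYP-D3(BJ)/def2-SVP in the gas phase, the energies are given in electronic energy and a barrier is counted from the separated molecules, unless something else is named.

Four single points stand beside the geometry's own level, so let us take them one at a time. For the first of them, with B3LYP-D3(BJ)/def2-SVP as the reference, B3LYP/6-31G(d)//B3LYP-D3(BJ)/def2-SVP gives a barrier, counted from the separated molecules, that is 6.1 kcal/mol higher, in electronic energy in the gas phase. The next level uses the same basis set, and with B3LYP-D3(BJ)/def2-SVP as the reference, M06-2X/6-31G(d)//B3LYP-D3(BJ)/def2-SVP gives a barrier, counted from the separated molecules, that is 4.1 kcal/mol higher, in electronic energy in the gas phase. The basis set changes for the last two levels. Here the name of the level comes first in the comparison: with B3LYP-D3(BJ)/def2-SVP as the reference, ωB97M-V/def2-TZVP//B3LYP-D3(BJ)/def2-SVP gives a barrier, counted from the separated molecules, that is 5.8 kcal/mol higher, in electronic energy in the gas phase. The last level shares that basis set, and with B3LYP-D3(BJ)/def2-SVP as the reference, ωB97X-D/def2-TZVP//B3LYP-D3(BJ)/def2-SVP gives a barrier, counted from the separated molecules, that is 8.2 kcal/mol higher, in electronic energy in the gas phase.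

With the shifts in hand, we can turn to the barriers themselves. Starting from the geometry's own level and keeping the same order, the barrier in electronic energy above the separated molecules in the gas phase, always with the saddle point and the minima on both sides as optimised at B3LYP-D3(BJ)/def2-SVP, comes to 14.9 kcal/mol at B3LYP-D3(BJ)/def2-SVP, 21.0 kcal/mol at B3LYP/6-31G(d), 19.0 kcal/mol at M06-2X/6-31G(d), 20.7 kcal/mol at ωB97M-V/def2-TZVP and 23.1 kcal/mol at ωB97X-D/def2-TZVP.

Now the reaction energies, in the same order of levels. The geometry's own level gives a -73.9 kcal/mol reaction energy at B3LYP-D3(BJ)/def2-SVP in the gas phase, in electronic energy, between the separate, relaxed molecules of the two sides. The two single points on the first basis set give a -67.1 kcal/mol reaction energy at B3LYP/6-31G(d)//B3LYP-D3(BJ)/def2-SVP in the gas phase, in electronic energy, between the separate, relaxed molecules of the two sides and a -78.8 kcal/mol reaction energy at M06-2X/6-31G(d)//B3LYP-D3(BJ)/def2-SVP in the gas phase, in electronic energy, between the separate, relaxed molecules of the two sides. The two remaining levels give a -74.4 kcal/mol reaction energy at ωB97M-V/def2-TZVP//B3LYP-D3(BJ)/def2-SVP in the gas phase, in electronic energy, between the separate, relaxed molecules of the two sides and a -73.2 kcal/mol reaction energy at ωB97X-D/def2-TZVP//B3LYP-D3(BJ)/def2-SVP in the gas phase, in electronic energy, between the separate, relaxed molecules of the two sides.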